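How high is the barrier for `C[O:9][C:7](C)(N)[CH2:8][CH2:6]C>>C[O:9][CH2:8][C:7](C)(N)[CH2:6]C`, and what does its transition state look like?

The forecaster pictured this step as an exchange of two groups across a single carbon-carbon bond. It reasoned that C7, C8, C6 and O9 would all be partly bonded to one another in a ring of four atoms. The forecaster argued that such a double migration should be strongly disfavored because two bonds would have to be partly broken at once inside that ring. Orbital overlap between a migrating alkyl carbon and a migrating alkoxy oxygen was thought to be poor.

Next the forecaster turned to the groups. It reasoned that the amino group on C7 could donate electron density as the bond to O9 lengthened, which would lower the cost of loosening that bond. The forecaster judged that the methoxy oxygen would bridge reasonably well through its lone pairs. It concluded that the ethyl carbon would bridge poorly and would be the main source of the cost. The forecaster reasoned that C8 would offer no stabilising substituent. It judged these points together and named one figure for the barrier.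

For the geometry, the forecaster reasoned that the ethyl group would stand roughly symmetrically over the carbon-carbon bond at the saddle point. It expected C7-C6 and C8-C6 to be close to equal, with the breaking bond marginally longer. The forecaster concluded that the transition state would be central because both bonds would have gone about equally far and reactant and product should be of comparable stability.

Let us now go through the calculation, beginning with the energy. Barriers are counted from the minimum at the reactant end of the path; unless something else is named they are given in electronic energy, in the gas phase, at ωB97M-V/def2-TZVP//B3LYP-D3(BJ)/def2-SVP. For the step as drawn, the calculation gives a 95.8 kcal/mol barrier in electronic energy above the minimum at the reactant end of the path at ωB97M-V/def2-TZVP//B3LYP-D3(BJ)/def2-SVP in the gas phase. The blind forecast of 75.0 kcal/mol for the barrier in electronic energy above the minimum at the reactant end of the path at ωB97M-V/def2-TZVP//B3LYP-D3(BJ)/def2-SVP in the gas phase came out 20.8 kcal/mol too low. The same calculation yields an 8.3 kcal/mol reaction energy in electronic energy between the minima at the two ends of the path at ωB97M-V/def2-TZVP//B3LYP-D3(BJ)/def2-SVP in the gas phase. At this level the step is more uphill than the forecaster's guess of comparable stability suggested.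

Now take the distances around C6, one bond at a time. The path starts with C8-C6 measuring 1.53 Å at the reactant end of the path, and the saddle point has C8-C6 measuring 2.06 Å at the transition state. The forecast of 2.20 Å for C8-C6 came out 0.14 Å too long, which counts as a hit. The path finishes with C7-C6 measuring 1.55 Å at the product end of the path, and the optimised saddle point has C7-C6 measuring 2.26 Å at the transition state. The forecast of 2.15 Å for C7-C6 came out 0.11 Å too short, which counts as a hit. The guess that the breaking bond would be marginally longer did not hold, however: C8-C6 is the shorter of the two at the saddle point.

The two bonds of the oxygen come next. The path begins with C7-O9 measuring 1.45 Å at the reactant end of the path and ends with C8-O9 measuring 1.40 Å at the product end of the path. In between, the saddle point has C7-O9 measuring 2.43 Å at the transition state and C8-O9 measuring 1.98 Å.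

What motion carries the atoms across? The saddle point has a single imaginary frequency of 765i cm-1. C8-C6 makes up 47% of the stretching of the four forming and breaking bonds in the imaginary mode, and C8-O9 makes up 43% of the stretching of the four forming and breaking bonds in the imaginary mode. C7-C6 makes up 7% of the stretching of the four forming and breaking bonds in the imaginary mode, and C7-O9 makes up 3% of the stretching of the four forming and breaking bonds in the imaginary mode.

Charges and bond orders complete the picture. The charges are IAO charges and the bond orders are of Wiberg's kind, in the IAO basis, at B3LYP-D3(BJ)/def2-SVP. For the oxygen, the path opens with O9 with a charge of -0.42 e at the reactant end of the path, and the saddle point has O9 with a charge of -0.65 e at the transition state. For the migrating carbon, the path opens with C6 with a charge of -0.22 e at the reactant end of the path, and the saddle point has C6 with a charge of -0.33 e at the transition state.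

The saddle point carries a C8-C6 bond order of 0.44 and a C7-C6 bond order of 0.25. Around the oxygen it carries a C8-O9 bond order of 0.32 and a C7-O9 bond order of 0.08. How far has each bond come? C7-O9 stands at 95% of its change in bond order, and C8-C6 stands at 57% of its change in bond order. C8-O9 stands at 31% of its change in bond order, and C7-C6 stands at 25% of its change in bond order. By this measure C8-C6 has gone further than C7-C6, whereas the forecaster expected the two to have gone about equally far. Along the path the bonds change in one stage. On average the four forming and breaking bonds stand at 52% of their change in bond order at the transition state. The blind forecast that the transition state would be central holds: the transition state is central.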